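`[Cu:3]<-1(<-[P:4](C)(C)C)([B:2]2OC(C(O2)(C)C)(C)C)<-[CH:5](=[CH2:1]1)CNc1sc(c(n1)N)C(=O)c1ccccc1`

On both sides of the step the thiazole ring keeps its amino and benzoyl groups, the pinacol ring stays around B2, and P4 stays on Cu3. The chain that joins C5 to the thiazole ring through a secondary amine also stays as drawn. The step reads as follows: `[Cu:3]<-1(<-[P:4](C)(C)C)([B:2]2OC(C(O2)(C)C)(C)C)<-[CH:5](=[CH2:1]1)CNc1sc(c(n1)N)C(=O)c1ccccc1>>[Cu:3]([C@H:5]([CH2:1][B:2]1OC(C)(C(C)(C)O1)C)CNc1nc(c(s1)C(c1ccccc1)=O)N)<-[P:4](C)(C)C`

The step is the shift of a boryl group from copper to the end carbon of a bound alkene. At the start Cu3 carries B2 as a boryl group and holds the alkene C5-C1 side-on, with C1 as the terminal methylene carbon and C5 as the carbon bearing the chain. The ligands on Cu3 at the start include trimethylphosphine. OrbMol v2 (a neural network potential) yielded energies and geometries; OrbMol v2 was fitted to ωB97M-V/def2-TZVPD, and a small network trained at that level on similar steps corrected energies and geometries alike. In the drawing C1-B2 forms, and Cu3-B2 and Cu3-C1 break. The atoms that move are C1, B2 and Cu3, with C5 following as the partner of C1. At the end Cu3 carries C5 and P4, and C1 stands as a methylene group between C5 and B2. The direction of addition was fixed by the drawing and not chosen by the calculation, and the direction with Cu3 on C1 is not told here. No other reactive group of the molecule was tested. The complex was computed as a singlet at all three points.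

The drawing leaves several matters open. Does Cu3 let go of B2 before it lets go of C1? How far has the alkene C5-C1 stretched toward a single bond by the saddle point? Does C5 draw in toward Cu3 as C1 departs, and does the hold of Cu3 on P4 respond along the way?

On the first question, in the first minimum Cu3-B2 is 2.04 Å, at the transition state 2.07 Å, and Cu3-C1 runs from 2.02 Å through 1.98 Å at the transition state to 2.95 Å. No length is given for C1-B2 at the transition state, where the method is less sure. C1-B2 is 1.56 Å in the second minimum. On the second, C5-C1 is 1.49 Å at the transition state, against 1.39 Å in the first minimum and 1.56 Å in the second minimum. On the third, Cu3-C5 goes from 2.12 Å through 2.01 Å in the transition state to 1.98 Å, and Cu3-P4 stands at 2.16 Å at the transition state, against 2.24 Å in the first minimum and 2.22 Å in the second minimum.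

The energies come last. Counting starts at the starting minimum, with gas-phase electronic energy. The forward step carries an 11.2 kcal/mol barrier. The barrier rests on one starting conformer. The second minimum sits 18.9 kcal/mol below the first. From that end of the profile the same saddle point costs 30.1 kcal/mol for the reverse step. Just this step of the cycle was calculated.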